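Methanol `[CH3:7][OH:1]` carries its hydroxyl group on C7: O1 bears H1, and C7 bears H7 and two other hydrogens. The imine `C/[N:2]=[CH:6]/c1ccccc1Cl` has a double bond between N2 and C6. N2 carries a methyl group and no hydrogen; C6 carries one hydrogen and a six-membered aromatic ring, and that ring has a chlorine on the ring carbon next to the one joined to C6. The step is drawn as `[CH3:7][OH:1].C/[N:2]=[CH:6]/c1ccccc1Cl>>[CH2:7]=[O:1].C[NH:2][CH2:6]c1ccccc1Cl`. The step drawn here, read from left to right, is an uncatalysed transfer of two hydrogens from an alcohol to an imine. H1 stands on O1 in methanol and ends on N2: O1-H1 breaks and H1-N2 forms. H7 stands on C7 and ends on C6: H7-C7 breaks and H7-C6 forms. The hydrogen from oxygen thus goes to the nitrogen of the imine, and the hydrogen from carbon goes to the carbon of the imine. C7 and O1 stay joined, and C7-O1 rises to a double bond. C6 and N2 also stay joined, and C6-N2 drops to a single bond. The methyl group on N2, the aromatic ring on C6 and the chlorine on that ring are bonded in the products as they are in the imine. The products are formaldehyde `[CH2:7]=[O:1]`, in which C7 has two hydrogens and O1 has none, and the secondary amine `C[NH:2][CH2:6]c1ccccc1Cl`, in which the new N-H bond stands on N2 and C6 has become a methylene carbon that holds the former H7. Barriers from the separated molecules, in electronic energy, in the gas phase, on geometries optimised at B3LYP-D3(BJ)/def2-SVP. At B3LYP-D3(BJ)/def2-SVP this step's barrier is 19.7 kcal/mol, at ωB97M-V/def2-TZVP 29.9 kcal/mol: a move by +10.2 kcal/mol. For that change the class's median is +10.7 kcal/mol over 62 steps computed alike; eight of ten lie between +10.3 kcal/mol and +12.0 kcal/mol; this step lies under the lower end of that span. For a next step of this class computed alike: add the class's median to the barrier at B3LYP-D3(BJ)/def2-SVP and allow for 1.3 kcal/mol: in eight of ten or more of these steps the sum lay that near the barrier at ωB97M-V/def2-TZVP. For this step the sum is 30.4 kcal/mol and the barrier at ωB97M-V/def2-TZVP 29.9 kcal/mol: 0.5 kcal/mol apart, within the allowance; the allowance is the longer of the span's two sides, so a step beyond the span's nearer end can still lie within the allowance; without the median added the miss is 10.2 kcal/mol; this step is itself among the 62 steps counted.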